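Consider the rearrangement `C[C:5](=O)[N:6](C)/[C:4](O)=[CH:9]\N>>C[C:5](=O)[CH:9](N)/[C:4](O)=[N:6]/C`. The level is B3LYP-D3/TZVP in the gas phase and the energies are given in electronic energy, unless something else is named; a barrier is counted from the reactant as the data set optimised it on its own. The energies are the RGD1 data set's own, at B3LYP-D3/TZVP; the set assigned the saddle point to this reaction with a trained classifier and reports no path followed from it at a DFT level; bond orders and charges are ours, at B3LYP-D3(BJ)/def2-SVP on the data set's geometries. How high is the barrier, and what are the C5-C9 and N6-C5 distances at the transition state?

What does the reactant look like? N6 carries three carbon groups: a methyl group, the acetyl carbon C5, and the alkene carbon C4. C4 also bears a hydroxyl group and is double-bonded to C9, which holds an amino group and one hydrogen.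

What does the product look like? The acetyl group now sits on C9, which keeps its amino group and its hydrogen and has four single bonds. N6 keeps its methyl group and is double-bonded to C4, and the hydroxyl group remains on C4.

Which bonds change between the two pictures? C5-C9 forms. N6-C5 breaks. N6-C4 rises to a double bond, and C4-C9 drops to a single bond. No hydrogen changes its place, so the whole change is the shift of the acetyl group from nitrogen to carbon across the three-atom unit N6, C4, C9.

What kind of transition state does that demand? C5 must be in contact with both N6 and C9, and these two are linked through C4, so the reacting atoms C5, N6, C4 and C9 form a ring of four atoms.

How close is the acetyl carbon to each of its two partners at the saddle point? The calculation gives 2.04 Å for C5-C9 and 1.54 Å for N6-C5 at the transition state.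

How much bonding do these distances carry? A convention is needed here: the bond orders are of Wiberg's kind, in the IAO basis and the charges are IAO charges, at B3LYP-D3(BJ)/def2-SVP on the data set's geometries. The calculation gives a bond order of 0.44 for C5-C9 at the transition state and a bond order of 0.79 for N6-C5. On the share of each change: C5-C9 has made 47% of its change in bond order, and N6-C5 has made 32% of its change in bond order.

What of the two bonds of the three-atom unit? For these the calculation gives a bond order of 1.47 for N6-C4 and a bond order of 1.15 for C4-C9.

Where does the saddle point stand between the two sides? By the calculation, on average the two forming and breaking bonds stand at 40% of their change in bond order, and the transition state is early.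

How high is the climb? The calculation gives a 44.1 kcal/mol barrier in electronic energy at B3LYP-D3/TZVP in the gas phase (above the reactant as the data set optimised it on its own).

How do the two sides compare in energy? The calculation gives a reaction energy of -3.4 kcal/mol in electronic energy at B3LYP-D3/TZVP in the gas phase (between the molecules of the two sides, each as the data set optimised it on its own).

What does the way back cost? The calculation gives a reverse barrier of 47.5 kcal/mol in electronic energy at B3LYP-D3/TZVP in the gas phase (above the product as the data set optimised it on its own).

In short: a barrier of 44.1 kcal/mol in electronic energy at B3LYP-D3/TZVP in the gas phase (above the reactant as the data set optimised it on its own); C5-C9 at 2.04 Å and N6-C5 at 1.54 Å at the transition state.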